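How much does it cost to carry an aryl ring from oxygen to sulfur? We start at the whiteboard with the drawing: `CO[C:9](=[S:5])[O:3][c:8]1ccc(-c2ccc(Br)cc2)cc1>>CO[C:9]([S:5][c:8]1ccc(-c2ccc(Br)cc2)cc1)=[O:3]`. As drawn, from left to right, this step is a 1,3 shift of an aryl group from oxygen to sulfur in O-aryl thiono compounds.

Let us read the left side. C8 is the ring carbon bound to O3, and O3 is bound to C9. C9 also carries a methoxy group and a double bond to S5. Opposite C8 on the same ring stands a bromophenyl group. On the right side, C8 is bound to S5 and C9 has a double bond to O3. So we write down what must change: C8-S5 forms and C8-O3 breaks, while O3-C9 rises to a double bond and C9-S5 drops to a single bond.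

We have several questions for the saddle point. How long are the two bonds at C8 there? The optimised structure has 2.30 Å for C8-S5 and 1.84 Å for C8-O3 at the transition state. Beside these we set C8-O3 at 1.39 Å at the reactant end of the path and C8-S5 at 1.78 Å at the product end of the path.

How far has each bond come? The bond orders are of Wiberg's kind, in the IAO basis and the charges are IAO charges, at B3LYP-D3(BJ)/def2-SVP. The two bonds at C8 show a C8-S5 bond order of 0.53 at the transition state and a C8-O3 bond order of 0.44. C8-S5 stands at 51% of its change in bond order, and C8-O3 stands at 54% of its change in bond order. What about the two bonds at C9? We find an O3-C9 bond order of 1.39 and a C9-S5 bond order of 1.29.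

Where between reactant and product are we? The two forming and breaking bonds have made 53% of their change in bond order on average, and this is a central transition state. The path runs in one stage.

Where does charge sit on the two heteroatoms as C8 changes partners? For O3 we compare a charge of -0.31 e on O3 at the reactant end of the path with a charge of -0.40 e on O3 at the transition state. For S5 we compare a charge of -0.18 e on S5 at the reactant end of the path with a charge of -0.06 e on S5 at the transition state.

Now we can return to the cost. What follows is electronic energy at ωB97M-V/def2-TZVP on geometries from B3LYP-D3(BJ)/def2-SVP in the gas phase, with each barrier counted from the reactant at its lowest located minimum, wherever nothing else is named. The calculation gives a barrier of 45.2 kcal/mol at ωB97M-V/def2-TZVP//B3LYP-D3(BJ)/def2-SVP in the gas phase, in electronic energy, above the reactant at its lowest located minimum. Does a continuum medium around the molecule change that? Going from the gas phase to the SMD (solvation model based on density) continuum model of acetonitrile at B3LYP-D3(BJ)/def2-SVP, in electronic energy, moves the barrier, counted from the reactant at its lowest located minimum, by 0.0 kcal/mol: the two values count as about the same.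

Where does the step end? The path closes with a -14.9 kcal/mol reaction energy at ωB97M-V/def2-TZVP//B3LYP-D3(BJ)/def2-SVP in the gas phase, in electronic energy, between the reactant and the product, each at its lowest located minimum.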